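On seeing `O=C=C(O)C(O)O` beside `O=CC(O)=C(O)O`, the forecaster thought of a hydrogen shift across three carbons. In `O[C:8](=[C:6]=[O:4])[CH:3](O)O>>O[C:8]([CH:6]=[O:4])=[C:3](O)O` the hydrogen H3 sits on C3, the carbon that carries two hydroxyl groups. C3 is bonded to C8, and C8 is bonded to C6, the carbon that bears O4. C3-H3 breaks and C6-H3 forms. The reacting atoms H3, C3, C8 and C6 close a ring of four atoms at the transition state.

What has to be known to guess the height of such a step? The forecaster reasoned that the hydrogen could not be held well by both carbons at once across the tight angle at C8. It reasoned that a four-centred transfer with no catalyst would keep a large intrinsic cost. The forecaster argued that the hydroxyl groups on C3 should weaken the bond to H3, and that the hydroxyl group on C8 should stabilise the product. It thought that these helps would leave the cost high all the same, and the barrier was guessed on those grounds.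

Where would the hydrogen be at the top? The forecaster pictured H3 roughly midway between the two carbons in the small ring. It expected the breaking bond to be stretched and the forming bond to be somewhat longer still. The forecaster judged that a step releasing energy through a near-symmetric ring should have a central transition state.

Now the geometry of the saddle point. What marks it as a true one? The calculation gives a single imaginary frequency of 914i cm-1, and the path runs in one stage. How long was the bond that H3 leaves, to begin with? The calculation puts C3-H3 measuring 1.10 Å at the reactant end of the path. At the top it finds 1.37 Å for C6-H3 and 1.58 Å for C3-H3 at the transition state. The new bond ends with C6-H3 measuring 1.12 Å at the product end of the path.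

Lengths alone say nothing of how the bonding is shared out, and a second gauge is needed. A word on that gauge: the bond orders are of Wiberg's kind, in the IAO basis and the charges are IAO charges, at B3LYP-D3(BJ)/def2-SVP. By it the calculation finds a bond order of 0.48 for C6-H3 at the transition state and a bond order of 0.34 for C3-H3. On the pair as a whole, the two forming and breaking bonds have made 58% of their change in bond order on average. How does H3 travel, as far as charge goes? The calculation starts from H3 with a charge of 0.13 e at the reactant end of the path and arrives at H3 with a charge of 0.02 e at the transition state.

Only now does the question of height come up, and a convention has to be fixed for it: what follows is electronic energy at ωB97M-V/def2-TZVP on geometries from B3LYP-D3(BJ)/def2-SVP in the gas phase wherever nothing else is named, with each barrier counted from the minimum at the reactant end of the path. For the climb the calculation gives a barrier of 45.4 kcal/mol in electronic energy above the minimum at the reactant end of the path at ωB97M-V/def2-TZVP//B3LYP-D3(BJ)/def2-SVP in the gas phase. How does that figure depend on the functional? According to the calculation, the same saddle point gives a barrier in electronic energy above the minimum at the reactant end of the path in the gas phase of 39.8 kcal/mol at B3LYP-D3(BJ)/def2-SVP, 47.4 kcal/mol at M06-2X/def2-TZVP and 45.4 kcal/mol at ωB97M-V/def2-TZVP. From end to end the calculation gives a reaction energy of -14.7 kcal/mol in electronic energy between the minima at the two ends of the path at ωB97M-V/def2-TZVP//B3LYP-D3(BJ)/def2-SVP in the gas phase.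

The guesses can then be taken one at a time. On the height: the blind forecast of 52.0 kcal/mol for the barrier in electronic energy above the minimum at the reactant end of the path at ωB97M-V/def2-TZVP//B3LYP-D3(BJ)/def2-SVP in the gas phase came out 6.6 kcal/mol too high. On the forming bond: the blind forecast of 1.45 Å for C6-H3 at the transition state came out 0.08 Å too long, which counts as a hit. On the breaking bond: the forecast of 1.40 Å for C3-H3 came out 0.18 Å too short. On the place of the saddle point along the path: the blind forecast that the transition state would be central holds: the saddle point is central.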